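Which bonds change, and between which atoms, when this ketene meets this alkene? The reaction as drawn, `CS[CH:9]=[C:1]=O.C1[CH:8]=[CH:5]1>>CS[C@@H:9]1[C:1](=O)[C@H:8]2C[C@@H:5]12`, puts a methylthio group and one hydrogen on C9, which is doubly bonded to the carbonyl carbon C1 of the ketene. As drawn, from left to right, this step is a [2+2] cycloaddition of a ketene with an alkene to a cyclobutanone. The alkene is cyclopropene: C8 and C5 are the two doubly bonded ring carbons, each with one hydrogen, and both are joined to the ring's methylene carbon. C9-C5 forms and C1-C8 forms, and these two new bonds close a four-membered ring of C9, C1, C8 and C5. C9-C1 drops to a single bond, and C8-C5 drops to a single bond. In the product, C8-C5 is shared by the four-membered ring and a three-membered ring. No structure was relaxed in a solvent model: each such model acts on the gas-phase geometries as they are; the level is B3LYP-D3(BJ)/def2-SVP throughout, and the kind of energy is electronic; every barrier is taken from the separated molecules. This step's barrier is 11.8 kcal/mol in the gas phase and 10.4 kcal/mol in a conductor-like polarizable continuum model of acetonitrile, and the shift is -1.4 kcal/mol. Looking at all 72 counted steps of this class, the median of the shifts is -3.5 kcal/mol, and -5.8 kcal/mol to -1.8 kcal/mol is the span of eight in ten; this step is one of the counted; it lies above that span. Where a further step of this class comes in, the class's rule gives that step's barrier in the conductor-like model of acetonitrile as the one in the gas phase less 3.5 kcal/mol, in most cases within 2.3 kcal/mol (so far does the span reach from its median); the margin speaks of the shift alone and leaves open whether the continuum model is right; the margin of this class is larger than half of its median shift (2.3 kcal/mol against 3.5 kcal/mol): in eight of ten counted steps the barrier shifts the same way, by -5.8 kcal/mol at one end and -1.8 kcal/mol at the other. Worked through for this step, 11.8 kcal/mol less 3.5 kcal/mol equals 8.3 kcal/mol, and the calculation in the conductor-like model of acetonitrile has 10.4 kcal/mol, and that leaves 2.1 kcal/mol, inside the margin; without the 3.5 kcal/mol of the rule the gap is 1.4 kcal/mol, the smaller of the two: here the 3.5 kcal/mol takes the estimate further off; a step past the span's end nearer the median may still be inside the margin, which goes by the longer side.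

How often such an estimate holds was counted on some computed cases of the class; for further cases it may hold less often.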